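In `[N-:2]=[N+:8]=[O:7].C1CC([C:3]2=[CH:4]CCCC2)C1>>C1CC([C@@:3]23CCCC[C@@H:4]2[N:2]=[N:8][O:7]3)C1`, C3 of the alkene carries a cyclobutyl group and a ring methylene and has no hydrogen, while C4 carries one hydrogen and a ring methylene.

The step drawn here, read from left to right, is a 1,3-dipolar cycloaddition of nitrous oxide to an alkene.

The six-membered ring of the alkene holds both C3 and C4, with four methylene groups completing it, and the cyclobutyl group is attached at C3 by one single bond. Nitrous oxide is drawn as a chain of three atoms, with N8 in the middle bearing a formal positive charge, N2 at one end bearing a formal negative charge, and O7 at the other end bearing no formal charge. Two bonds form: O7-C3 joins the oxygen end to the alkene carbon with the cyclobutyl group, and N2-C4 joins the nitrogen end to the alkene carbon with the hydrogen. C3-C4 drops to a single bond, and O7-N8 drops to a single bond. The product has a new ring through C3, O7, N8, N2 and C4, fused to the six-membered ring along C3-C4, and neither N2 nor N8 bears a formal charge. C3 now bears O7 and the cyclobutyl group, C4 bears N2 and its hydrogen, and both are drawn as defined stereocentres.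

In this class two molecules meet at the saddle point; level, geometries and harmonic frequencies: B3LYP-D3(BJ)/def2-SVP; ideal gases, 298.15 K, 1 atm each; barriers count from the separated molecules. The Gibbs free energy of activation is the electronic barrier plus the changes in zero-point energy and thermal enthalpy, plus the entropy term, which is minus the temperature times the change in entropy. The electronic barrier of this step, 22.8 kcal/mol, becomes 34.8 kcal/mol in free energy: the correction amounts to +12.0 kcal/mol. The entropy term alone comes to +11.8 kcal/mol: at the saddle point two molecules move as one unit, and free motion has turned into vibration. With 284 of the class's steps counted the median correction is +12.1 kcal/mol; four in five range from +11.7 kcal/mol to +12.7 kcal/mol; the step told here lies inside that range. For a further step of the class: its electronic barrier plus 12.1 kcal/mol, margin 0.6 kcal/mol: enough in at least four of five counted steps. Tried on this step: 22.8 kcal/mol and 12.1 kcal/mol add up to 34.9 kcal/mol; the calculation gives 34.8 kcal/mol: 0.1 kcal/mol off, inside the margin.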